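`C[C@H]1[NH:3][C@H:7]1[C@H:1]1C[NH:4]1`

A: On seeing the two three-membered rings joined through C7-C1, the forecaster pictured a ring of six reacting atoms: H3, N3, C7, C1, N4 and H4.

B: Give me the drawn structures, so that I can follow.

A: The reactant is `C[C@H]1[NH:3][C@H:7]1[C@H:1]1C[NH:4]1`. Each ring nitrogen carries one hydrogen, H3 on N3 and H4 on N4. The products are `C[C@H]1[N:3]=[CH:7]1`, `C1[N:4]=[CH:1]1` and `[H][H]`.

B: Then N3-H3 breaks, N4-H4 breaks, C7-C1 breaks and H3-H4 forms. N3-C7 rises to a double bond. C1-N4 rises to a double bond as well. What did the forecaster make of the barrier?

A: The forecaster mistakenly reasoned that cleaving a carbon-carbon single bond would cost more than cleaving a carbon-hydrogen bond in a simple loss of dihydrogen, though a carbon-carbon single bond is usually the weaker of the two. It reasoned that a double bond inside a three-membered ring should be weak, so that the whole process should run uphill. The forecaster assumed a customary range for six-centre eliminations of dihydrogen, and it expected this case to lie toward the upper part of that range.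

B: And the geometry at the saddle point?

A: The forecaster expected the two hydrogens to be fairly close already, with H3-H4 still stretched beyond its final length. It expected the bonds from nitrogen to hydrogen to be lengthened by a like fraction. The forecaster thought the uphill energetics would push the saddle point past the midpoint, yet it judged the picture balanced enough that its guess was central.

B: Now the calculation. Start with distances.

A: At the outset the calculation gives N3-H3 measuring 1.02 Å at the reactant end of the path and N4-H4 measuring 1.02 Å, along with C7-C1 measuring 1.51 Å. The saddle point shows H3-H4 at 0.87 Å and N3-H3 at 1.62 Å and C7-C1 at 2.16 Å and N4-H4 at 1.61 Å at the transition state. For reference, the free dihydrogen has H3-H4 measuring 0.76 Å at the product end of the path.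

B: Is it a true saddle point, and what moves in it?

A: The calculation finds a single imaginary frequency of 902i cm-1. Within that mode, N4-H4 makes up 40% of the stretching of the four forming and breaking bonds in the imaginary mode, and N3-H3 makes up 38% of the stretching of the four forming and breaking bonds in the imaginary mode. For the carbon-carbon bond, C7-C1 makes up 7% of the stretching of the four forming and breaking bonds in the imaginary mode.

B: How far have the bonds changed?

A: A word on definitions: bond orders are Wiberg bond orders in the IAO basis and charges are IAO charges, at B3LYP-D3(BJ)/def2-SVP. By that count, the four forming and breaking bonds have made 71% of their change in bond order on average at the transition state. For the two bonds from nitrogen to hydrogen, at the transition state, N3-H3 and N4-H4 are about equally far along, and along the path N3-H3 and N4-H4 change together. For the other pair, at the transition state, C7-C1 and H3-H4 are about equally far along. The two ring bonds come out with a bond order of 1.59 for N3-C7 at the transition state and a bond order of 1.59 for C1-N4.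

B: Do the hydrogens keep their charge?

A: The calculation gives a charge of 0.21 e on H3 at the reactant end of the path and a charge of 0.22 e on H4. At the saddle point it gives a charge of 0.03 e on H3 at the transition state and a charge of 0.03 e on H4.

B: Any intermediate along the way?

A: As for the profile, the path runs in one stage.

B: Then the energies.

A: The convention comes beforehand: what follows is electronic energy at M06-2X/def2-TZVP on geometries from B3LYP-D3(BJ)/def2-SVP in the gas phase wherever nothing else is named, with each barrier counted from the minimum at the reactant end of the path. The calculation gives a 104.9 kcal/mol barrier in electronic energy above the minimum at the reactant end of the path at M06-2X/def2-TZVP//B3LYP-D3(BJ)/def2-SVP in the gas phase. The products lie at a reaction energy of 72.5 kcal/mol in electronic energy between the minima at the two ends of the path at M06-2X/def2-TZVP//B3LYP-D3(BJ)/def2-SVP in the gas phase.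

B: Take the guesses one by one. The barrier?

A: On the height, the blind forecast of 56.0 kcal/mol for the barrier in electronic energy above the minimum at the reactant end of the path at M06-2X/def2-TZVP//B3LYP-D3(BJ)/def2-SVP in the gas phase came out 48.9 kcal/mol too low.

B: The new bond between the hydrogens?

A: On that distance, the blind forecast of 1.02 Å for H3-H4 at the transition state came out 0.15 Å too long, which counts as a hit.

B: The bond from N4 to its hydrogen?

A: There, the forecast of 1.38 Å for N4-H4 came out 0.23 Å too short.

B: And the place of the saddle point on the path?

A: On that, the blind forecast that the transition state would be central does not hold: the saddle point is late.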